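I start with what is drawn. One molecule is `O=C1CC[N+:3](=[CH2:7])[N-:8]1`. C7 is a bare methylene end with two hydrogens, double-bonded to N3. N3 carries the positive charge. N8 sits right next to it and carries the negative charge. A carbonyl group stands directly on N8. Two methylene groups link the carbonyl carbon back to N3. The ring of this molecule has five atoms.

The other molecule is `CN(C)C(=O)[CH:1]=[CH2:6]`. C1 carries the dimethylamide group and one hydrogen. C6 is a methylene end with two hydrogens. C1 and C6 share the double bond.

Now the step as a whole: `O=C1CC[N+:3](=[CH2:7])[N-:8]1.CN(C)C(=O)[CH:1]=[CH2:6]>>CN(C)C(=O)[C@@H:1]1[CH2:7][N:3]2CCC(=O)[N:8]2[CH2:6]1`. I read the labels and commit. Two bonds form: C7-C1 and N8-C6. C7-N3 drops to a single bond. C1-C6 drops to a single bond. In the new ring, C1 has C7 and C6 as neighbours, and N3 has C7 and N8. The dimethylamide group stays on C1. The carbonyl group stays on N8. The drawn product, `CN(C)C(=O)[C@@H]1CN2CCC(=O)N2C1`, has two rings of five atoms each.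

The step drawn here, read from left to right, is a 1,3-dipolar cycloaddition of an azomethine imine to an alkene.

The path here runs through the exo transition state, with the carbonyl of the dimethylamide group s-trans to the C1-C6 double bond. I want the setting fixed before any energy comes in. The setting, unless another is named: electronic energy, B3LYP-D3(BJ)/def2-SVP, the gas phase, with a barrier measured from the complex of the two partners. I also want one meaning for the bond numbers: by bond order is meant the Wiberg bond order in the IAO basis. That is my ground, and now I follow the path. The path runs in one stage.

Where does the transition state lie? 48% of the stretch of the path in which the bonds change lies before the transition state.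

What do C7-C1 and N8-C6 look like at that spot? Once 48% of the stretch of the path in which the bonds change lies behind, the electronic energy at B3LYP-D3(BJ)/def2-SVP in the gas phase has come to 17.2 kcal/mol above the complex of the two partners; C7-C1 measures 2.18 Å (bond order 0.39), N8-C6 measures 2.20 Å (0.33).

How high is the barrier? The calculation gives a 17.2 kcal/mol barrier above the complex of the two partners, in electronic energy at B3LYP-D3(BJ)/def2-SVP in the gas phase. Beside it stands a 19.8 kcal/mol barrier above the complex of the two partners, in electronic energy at ωB97M-V/def2-TZVP//B3LYP-D3(BJ)/def2-SVP in the gas phase.

How far have the bond changes come at the transition state? Judged by how far the bond changes have come at the transition state, 36% on average (under 40% early, over 60% late), the transition state is early; the per cent of the stretch says where it lies on the way, which is another measure.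

Then I return to C7-C1 and N8-C6 past the transition state. Once 76% of the stretch of the path in which the bonds change lies behind, the electronic energy at B3LYP-D3(BJ)/def2-SVP in the gas phase has come to 3.8 kcal/mol above the complex of the two partners; C7-C1 measures 1.77 Å (bond order 0.81), N8-C6 measures 1.89 Å (0.70).

At 76% of that stretch the path is not yet at its end: the energy there lies 30.6 kcal/mol above the minimum at the product end of the path. The step has a reaction energy of -26.8 kcal/mol between the minima at the two ends of the path, in electronic energy at B3LYP-D3(BJ)/def2-SVP in the gas phase.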